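What can be read from the drawing alone? The reactant is `C=CCN(C)C(=C)C#N`, with labels `C[N:5]([CH2:3][CH:7]=[CH2:6])[C:8](C#N)=[CH2:2]`. N5 carries a methyl group, the allyl chain that begins at C3, and the vinyl carbon C8. C8 in turn bears a cyano group and is doubly bonded to the methylene end C2. The allyl chain runs from C3 through C7 to the terminal methylene C6. In the product `C/[N:5]=[C:8](\C#N)[CH2:2][CH2:6][CH:7]=[CH2:3]`, C2-C6 forms and N5-C3 breaks. C8-N5 rises to a double bond, and so does C3-C7. C2-C8 drops to a single bond, as does C7-C6. The reacting atoms form a ring of six atoms at the transition state, in a chair shape.

What would one guess without any number? The forecaster reasoned that the cyano group on C8 should blunt the push of the nitrogen lone pair toward C2. It reasoned also that nitrogen could take up positive character as its bond to C3 stretches, so the cleavage was expected to run ahead of the carbon-carbon bond formation. The forecaster thought the new imine next to the cyano group would give a clear driving force, so the transition state should lie toward the reactant side. It pictured one continuous passage that would have no intermediate and no plateau. For a neutral substrate lacking acid assistance, the forecaster expected a barrier of middling height.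

Each of these claims needs a number, and the numbers need conventions. For what comes next, energies are given in electronic energy at B3LYP-D3(BJ)/def2-SVP in the gas phase, unless something else is named, and a barrier is counted from the minimum at the reactant end of the path. Further, charges are IAO charges and bond orders are Wiberg bond orders in the IAO basis.

Where do the two key bonds stand near the reactant end of the stretch, and what has been paid by then? In the calculation, at 5% of the stretch of the path in which the bonds change the electronic energy at B3LYP-D3(BJ)/def2-SVP in the gas phase is 17.4 kcal/mol above the minimum at the reactant end of the path, with C2-C6 at 2.52 Å (bond order 0.07), N5-C3 at 1.53 Å (0.92).

How high is the top? The path passes over a barrier of 33.0 kcal/mol in electronic energy above the minimum at the reactant end of the path at B3LYP-D3(BJ)/def2-SVP in the gas phase. A second level on the same geometry gives a barrier of 36.4 kcal/mol in electronic energy above the minimum at the reactant end of the path at ωB97M-V/def2-TZVP//B3LYP-D3(BJ)/def2-SVP in the gas phase. Set against the path's own barrier, the blind forecast of 27.0 kcal/mol for the barrier in electronic energy above the minimum at the reactant end of the path at B3LYP-D3(BJ)/def2-SVP in the gas phase was 6.0 kcal/mol too low.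

Where on the stretch does that top sit? The transition state lies at 45% of the stretch of the path in which the bonds change. As to position, the blind forecast that the transition state would be early does not hold: judged by how far the bond changes have come, the transition state is central.

Which of the two bonds is further along there? The computed bond orders say that at the transition state, N5-C3 and C2-C6 are about equally far along. Their midpoints can be asked for as well: N5-C3 reaches half of its change at 48% of the stretch of the path in which the bonds change, and C2-C6 reaches half of its change at 49% of that stretch. On the sequence, then, the blind forecast that N5-C3 would change before C2-C6 along the path stays open: the calculation does not settle it.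

What is left to do near the product end? There, at 95% of the stretch of the path in which the bonds change the electronic energy at B3LYP-D3(BJ)/def2-SVP in the gas phase is 8.0 kcal/mol above the minimum at the reactant end of the path, with C2-C6 at 1.59 Å (bond order 0.94), N5-C3 at 2.41 Å (0.07).

Does anything interrupt the passage between these points? The blind forecast that the path would run in one stage holds: the path has a single stage.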